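`Fc1cccc([C:4](c2cccc(F)c2)=[O+:5][O-:6])c1.[OH2:7]`

Let us start at C4 on the board. Two fluorophenyl rings sit on this carbon, each ring with one fluorine, and C4 is doubly bonded to O5. O5 carries a formal positive charge and holds O6, which carries a formal negative charge. Beside this molecule we draw a water molecule, with O7 bonded to H7 and to a second hydrogen. The whole step goes up on the board like this: `Fc1cccc([C:4](c2cccc(F)c2)=[O+:5][O-:6])c1.[OH2:7]>>Fc1cccc([C:4](c2cccc(F)c2)([O:5][OH:6])[OH:7])c1`. The step drawn here, read from left to right, is an addition of the O-H bond of a single water or alcohol molecule across a carbonyl oxide, computed in the gas phase.

Now we read the right-hand side of the drawing. There C4 carries four single bonds: to the two rings, to O7 and to O5. O7 is now a hydroxyl group, the former H7 sits on O6, and both formal charges are gone. O5 and O6 stay bonded to each other, and neither ring takes part in any bond change as drawn. C4-O7 forms and O6-H7 forms, while O7-H7 breaks and C4-O5 drops to a single bond. So two bonds form and one breaks, and H7 passes from O7 to O6.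

We fix our terms for the walk along the path. Bond orders are Wiberg bond orders in the IAO basis and charges are IAO charges. For the energies, here the level is B3LYP-D3(BJ)/def2-SVP in the gas phase, energies are told in electronic energy and a barrier is measured from the complex of the two partners, save where something else is named.

Our eyes go to C4-O7, O6-H7 and O7-H7. 3% into the stretch of the path in which the bonds change, the electronic energy at B3LYP-D3(BJ)/def2-SVP in the gas phase stands at 4.1 kcal/mol above the complex of the two partners; C4-O7 is 2.37 Å long (bond order 0.09), O6-H7 is 1.75 Å long (0.13), O7-H7 is 1.00 Å long (0.75).

Where along the path does the transition state lie? 38% of the stretch of the path in which the bonds change lies before the transition state. How high does it stand? The calculation finds a barrier of 8.4 kcal/mol in electronic energy above the complex of the two partners at B3LYP-D3(BJ)/def2-SVP in the gas phase, right beside a barrier of 8.4 kcal/mol in electronic energy above the complex of the two partners at ωB97M-V/def2-TZVP//B3LYP-D3(BJ)/def2-SVP in the gas phase. How far have the forming and breaking bonds come at that point? At the transition state the three forming and breaking bonds stand, on average, at 33% of their change in bond order; under 40% counts as early and over 60% as late, so it is early; the per cent of the stretch measures something else, the place on the way.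

H7 is the atom that changes partners, so we turn to its two bonds. Do O6-H7 and O7-H7 change together, or one after the other? Along the path O6-H7 and O7-H7 change together. Along the path the bonds change in one stage. And where do these two bonds reach the midpoint of their change? O6-H7 reaches half of its change at 43% of the stretch of the path in which the bonds change, and O7-H7 reaches half of its change at 44% of that stretch. What about the new bond to O7? C4-O7 reaches half of its change at 47% of that stretch.

We come back once more to C4-O7, O6-H7 and O7-H7. 100% into the stretch of the path in which the bonds change, the electronic energy at B3LYP-D3(BJ)/def2-SVP in the gas phase stands at 23.7 kcal/mol below the complex of the two partners; C4-O7 is 1.45 Å long (bond order 0.92), O6-H7 is 0.98 Å long (0.79), O7-H7 is 1.83 Å long (0.08). At 100% of that stretch the path is not yet at its end: the energy there lies 4.2 kcal/mol above the minimum at the product end of the path. The calculation gives a reaction energy that comes to -27.9 kcal/mol in electronic energy between the minima at the two ends of the path at B3LYP-D3(BJ)/def2-SVP in the gas phase.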